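`[Pd+:4]([c:5]1nc2c(n1C)c(n(c(=O)n2C)Cc1ccc(cc1)C(OC)=O)=O)(<-[OH:6][B-:2](O)([c:1]1sccc1)O)<-[P:3](C(C)(C)C)(C(C)(C)C)C(C)(C)C`

Start with what stays put. On both sides of the step, Pd4 holds P3 and C5, and O6 stays attached to both Pd4 and B2. Here is the whole change, and you can read everything else off it: `[Pd+:4]([c:5]1nc2c(n1C)c(n(c(=O)n2C)Cc1ccc(cc1)C(OC)=O)=O)(<-[OH:6][B-:2](O)([c:1]1sccc1)O)<-[P:3](C(C)(C)C)(C(C)(C)C)C(C)(C)C>>[Pd:4]([c:1]1cccs1)(<-[P:3](C(C)(C)C)(C(C)(C)C)C(C)(C)C)(<-[OH:6][B:2](O)O)[c:5]1n(C)c2c(=O)n(Cc3ccc(cc3)C(=O)OC)c(=O)n(C)c2n1`. In kind, the step is a transmetalation from a bound boronate. What sits on palladium? P3 belongs to tri-tert-butylphosphine, and C5 is the ring carbon between the two nitrogens of the five-membered ring in a fused xanthine frame, whose six-membered ring carries two carbonyl groups and a benzyl group with a methyl ester at its para position. Now turn to boron. B2 carries C1 of a thiophene ring and three hydroxyl oxygens, O6 among them, and its negative charge faces the positive charge on Pd4. What moves? C1 leaves B2 for Pd4. C1 already touches Pd4 at the start, though the drawing shows no bond between the two. The neural network potential OrbMol v2 provided both energies and geometries.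

The forecaster, working from the drawing alone, saw a cationic palladium centre paired with an anionic borate through O6, and judged that little reorganisation was needed, as no ligand had to leave and the four-membered ring of Pd4, O6, B2 and C1 stood ready. The electron-rich thiophene ring looked like a good migrating group, the C1-B2 bond seemed weak and polarised, and the electron-poor ring at C5 kept Pd4 electrophilic. Against this the forecaster set the bulk of the phosphine, the strong donor that C1 would end up facing, and some strain in the four-membered ring, and settled on a small barrier. The step also had to cancel the charge separation, leaving neutral trigonal boric acid weakly held through O6 and swapping a dative contact for a true bond between palladium and carbon, which pointed clearly downhill, though the weaker donation from O6 took back part of the gain. The forming bond started short, the forecaster reasoned, and would lie near its final length at the saddle point, while the breaking bond would stretch only moderately, giving a fairly early saddle.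

Now for the calculation. Only this step of the coupling was computed, starting from the bound boronate. Where do the two bonds stand? Pd4-C1 passes from 2.30 Å through 2.13 Å at the transition state to 2.03 Å, and C1-B2 passes from 1.67 Å before the step to 1.99 Å at the transition state. The guess of 2.20 Å for the forming bond at the transition state ended up 0.07 Å too long, and the guess for the breaking bond at the saddle point, 1.90 Å, proved 0.09 Å too short. The potential aims to copy ωB97M-V/def2-TZVPD. At the saddle point the four atoms on Pd4 pair off, C1 across from P3 and O6 across from C5. At the transition state the angle P3-Pd4-C1 is 177°, after the step 178°, and the angle C1-Pd4-O6 goes from 70° through 77° at the transition state to 83°. What happens at the boron end? B2-O6 goes from 1.53 Å through 1.47 Å at the transition state to 1.40 Å, and the total of the angles between the oxygens at B2 moves from 331° through 343° in the transition structure to 360°. At the transition state Pd4-P3 comes to 2.38 Å; it is 2.34 Å before the step and 2.45 Å after the step. And the energy? Energies are gas-phase electronic energy, measured from the first minimum. The path crosses a 6.3 kcal/mol barrier. The path was followed from a single starting conformer. For the barrier the forecast came to 7.0 kcal/mol, 0.7 kcal/mol too high. The step ends 5.1 kcal/mol below its start, and that leaves 11.4 kcal/mol for the reverse step. The guess of -17.0 kcal/mol for end minus start lay 11.9 kcal/mol too low.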